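A forecaster approaching this step had the two structures, the bonds that change, the level and the medium in front of it; it had no number of the calculation, neither an energy nor a length nor a bond order. This discussion keeps to the same order, from what the drawing offers to what the computed path adds. The step as drawn is `C/[C:1](c1ccc([N+](=O)[O-])cc1)=[S+:6]\[O-:9].CC(=O)[C:4]#[CH:3]>>CC(=O)[C:4]1=[CH:3][C@@:1](C)(c2ccc([N+](=O)[O-])cc2)[S:6][O:9]1`. As drawn, from left to right, this step is a 1,3-dipolar cycloaddition of a sulfine (a thiocarbonyl oxide) to an alkyne. Partner A is `C/[C:1](=[S+:6]\[O-:9])c1ccc([N+](=O)[O-])cc1`, which bears C1, S6 and O9, and partner B is `[CH:3]#[C:4]C(C)=O`, which bears C3 and C4.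

On the left side, C1 carries a methyl group and a para-nitrophenyl group and is double-bonded to S6, and S6 carries O9, with a formal positive charge on sulfur and a formal negative charge on oxygen. In partner B the terminal carbon C3 bears a hydrogen and is triply bonded to C4, and C4 bears the acetyl group. On the right side, C1-C3 and O9-C4 are new bonds, and C1, C3, C4, O9 and S6 make up a ring of five atoms. The ring has a double bond between C3 and C4, and the acetyl group stands on C4. C1-S6 drops to a single bond. The drawing shows S6-O9 as a single bond on both sides.

The forecaster reasoned that the carbonyl would withdraw from C4 and leave the terminal C3 as the electrophilic position. It reasoned that the highest occupied orbital of partner A would sit mainly on C1. It judged that O9 would be the poorer donor because the sulfur-oxygen unit would already be polarized toward oxygen. The forecaster concluded that C1 reaching toward C3 should be the dominant interaction. It expected C1-C3 to be the more advanced contact at the transition state, and it expected O9-C4 to stay long until the cyclic electron flow was complete. The forecaster argued that the nitro group would blunt the donor ability of partner A. It reasoned that the methyl and aryl groups on the future quaternary carbon should weigh on the barrier. The forecaster pictured both partners distorted to a modest degree, and it judged that the transition state would be central between reactants and product. The forecaster concluded with a figure for the barrier and a distance for each forming bond.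

Geometry is the first thing to compare. In the calculation, the path has a single stage. The optimised saddle point has a C1-C3 distance of 2.09 Å at the transition state. The forecast of 2.15 Å for C1-C3 came out 0.06 Å too long, which counts as a hit. Next comes a C1-C3 distance of 1.51 Å at the product end of the path. The other forming contact has an O9-C4 distance of 2.28 Å at the transition state. The forecast of 2.45 Å for O9-C4 came out 0.17 Å too long. The ring then has an O9-C4 distance of 1.36 Å at the product end of the path.

What these distances amount to as bonding is a separate question. Charges are IAO charges and bond orders are Wiberg bond orders in the IAO basis, at B3LYP-D3(BJ)/def2-SVP. For the forming contacts the structure has C1-C3 with a bond order of 0.41 at the transition state and O9-C4 with a bond order of 0.24. The three bonds that remain on the list show C1-S6 with a bond order of 1.20, C3-C4 with a bond order of 2.42 and S6-O9 with a bond order of 1.18. Counted as progress, C1-C3 has covered 41% of the way to its product bond order. Likewise, O9-C4 has covered 23% of the way to its product bond order. The two forming bonds have made 32% of their change in bond order on average. As to where the saddle point lies on the path, the blind forecast that the transition state would be central does not hold: the transition state is early.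

Now to the energies: energies are given in electronic energy at ωB97M-V/def2-TZVP//B3LYP-D3(BJ)/def2-SVP in the gas phase, unless something else is named, and a barrier is counted from the separated molecules. The frontier orbitals of the separate partners are the next item. Partner A has the HOMO of partner A at -6.7 eV at B3LYP-D3(BJ)/def2-SVP and the LUMO of partner A at -3.3 eV at B3LYP-D3(BJ)/def2-SVP. Partner B has the HOMO of partner B at -7.4 eV at B3LYP-D3(BJ)/def2-SVP and the LUMO of partner B at -1.8 eV at B3LYP-D3(BJ)/def2-SVP. The gap from the HOMO of partner B to the LUMO of partner A at B3LYP-D3(BJ)/def2-SVP, 4.1 eV, is smaller than the gap from the HOMO of partner A to the LUMO of partner B at B3LYP-D3(BJ)/def2-SVP, 4.9 eV.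

Between the two sides of the step lies a reaction energy of -51.7 kcal/mol in electronic energy between the separate, relaxed molecules of the two sides at ωB97M-V/def2-TZVP//B3LYP-D3(BJ)/def2-SVP in the gas phase. Reaching the saddle point costs each partner energy. Partner A needs an electronic distortion energy of partner A of 15.3 kcal/mol at B3LYP-D3(BJ)/def2-SVP in the gas phase. Partner B needs an electronic distortion energy of partner B of 9.2 kcal/mol at B3LYP-D3(BJ)/def2-SVP in the gas phase. Against these two costs stands an electronic interaction energy of -15.7 kcal/mol between the two distorted partners at the transition state at B3LYP-D3(BJ)/def2-SVP in the gas phase. The 15.3 kcal/mol of electronic energy to distort partner A, the 9.2 kcal/mol of electronic energy to distort partner B and the electronic interaction energy of -15.7 kcal/mol between them add up to the barrier of 8.8 kcal/mol in electronic energy above the separated molecules at B3LYP-D3(BJ)/def2-SVP in the gas phase. On the convention stated above, the calculation gives a barrier of 18.4 kcal/mol in electronic energy above the separated molecules at ωB97M-V/def2-TZVP//B3LYP-D3(BJ)/def2-SVP in the gas phase. The blind forecast of 22.0 kcal/mol for the barrier in electronic energy above the separated molecules at ωB97M-V/def2-TZVP//B3LYP-D3(BJ)/def2-SVP in the gas phase came out 3.6 kcal/mol too high.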